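Look at `[CH2:5]=[N:8][CH:4]=[C:7](N)N` as drawn. C7 carries two amino groups and is double-bonded to C4, which bears one hydrogen. C4 is singly bonded to N8, and N8 is double-bonded to C5, an unsubstituted methylene end. The four atoms C7, C4, N8 and C5 make an open chain with two double bonds, and the two chain ends, C7 and C5, are not joined.

In the product `NC1(N)C=NC1` those two ends are bonded, so a ring of four atoms has closed. Written with labels, the step is `N[C:7](N)=[CH:4][N:8]=[CH2:5]>>N[C:7]1(N)[CH2:5][N:8]=[CH:4]1`. C7-C5 forms. C7-C4 drops to a single bond. C4-N8 rises to a double bond. C5-N8 drops to a single bond. C7 keeps both amino groups and ends up with four single bonds, and C5 keeps its two hydrogens. At the saddle point the reacting atoms form a ring of four atoms.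

For somebody planning to use such a ring closure, two things are open. How high is the barrier? And how far does that number move when the same structures are priced with another method? The saddle point and the minima on both sides were optimised at B3LYP-D3(BJ)/def2-SVP, and every other level is a single point on those structures.

A word on bookkeeping comes before the energies: energies are given in electronic energy at B3LYP-D3(BJ)/def2-SVP in the gas phase, unless something else is named, and a barrier is counted from the minimum at the reactant end of the path. For the ring closure the calculation finds a barrier of 44.1 kcal/mol in electronic energy above the minimum at the reactant end of the path at B3LYP-D3(BJ)/def2-SVP in the gas phase. The product end of the path comes with a 16.4 kcal/mol reaction energy in electronic energy between the minima at the two ends of the path at B3LYP-D3(BJ)/def2-SVP in the gas phase.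

What does the dispersion correction contribute? Leaving it out gives a barrier of 44.4 kcal/mol in electronic energy above the minimum at the reactant end of the path at B3LYP/def2-SVP//B3LYP-D3(BJ)/def2-SVP in the gas phase, and at B3LYP-D3(BJ)/def2-SVP, in electronic energy, the D3(BJ) dispersion term moves the barrier, counted from the minimum at the reactant end of the path, by 0.3 kcal/mol, which counts as about the same. The matching value for the product end is a 16.5 kcal/mol reaction energy in electronic energy between the minima at the two ends of the path at B3LYP/def2-SVP//B3LYP-D3(BJ)/def2-SVP in the gas phase.

Next comes the first of the two levels with the other basis set. Here the ring closure has a barrier of 44.1 kcal/mol in electronic energy above the minimum at the reactant end of the path at M06-2X/def2-TZVP//B3LYP-D3(BJ)/def2-SVP in the gas phase. Against the geometry's own level, going from B3LYP-D3(BJ)/def2-SVP to M06-2X/def2-TZVP//B3LYP-D3(BJ)/def2-SVP, in electronic energy in the gas phase, moves the barrier, counted from the minimum at the reactant end of the path, by 0.0 kcal/mol, which counts as about the same. The product end is now reached with a 10.9 kcal/mol reaction energy in electronic energy between the minima at the two ends of the path at M06-2X/def2-TZVP//B3LYP-D3(BJ)/def2-SVP in the gas phase.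

The remaining level assigns the closure a barrier of 41.9 kcal/mol in electronic energy above the minimum at the reactant end of the path at ωB97M-V/def2-TZVP//B3LYP-D3(BJ)/def2-SVP in the gas phase. It also yields a 7.8 kcal/mol reaction energy in electronic energy between the minima at the two ends of the path at ωB97M-V/def2-TZVP//B3LYP-D3(BJ)/def2-SVP in the gas phase. As for the shift, going from B3LYP-D3(BJ)/def2-SVP to ωB97M-V/def2-TZVP//B3LYP-D3(BJ)/def2-SVP, in electronic energy in the gas phase, lowers the barrier, counted from the minimum at the reactant end of the path, by 2.2 kcal/mol.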